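Which bonds have to be made and broken in `C[C:6]#[N+:8][O-:9].CC/[CH:4]=[CH:7]/[N+](=O)[O-]>>CC[C@@H:4]1[C:6](C)=[N:8][O:9][C@H:7]1[N+](=O)[O-]`? C6-C4 and O9-C7 are the new bonds. C6-N8 drops to a double bond, and C4-C7 drops to a single bond. N8-O9 is drawn as a single bond on both sides of the arrow. Every atom of the two reactants stands in the product, and nothing leaves.

What does each reactant bring to these bonds? The nitrile oxide `C[C:6]#[N+:8][O-:9]` has a methyl group on C6, a triple bond from C6 to N8, and a single bond from N8 to O9. N8 bears a formal positive charge and O9 a formal negative one. The new bonds start at the two ends of this chain, C6 and O9. The alkene `CC/[CH:4]=[CH:7]/[N+](=O)[O-]` has an ethyl group on C4 and a nitro group on C7, drawn on opposite sides of the double bond. Its two carbons are the atoms that receive the new bonds.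

Which end goes to which carbon? C6 bonds to C4, the carbon with the ethyl group, and O9 bonds to C7, the carbon with the nitro group.

What does the product look like? In `CC[C@@H:4]1[C:6](C)=[N:8][O:9][C@H:7]1[N+](=O)[O-]` a five-membered ring runs from C4 to C6, on to N8 and O9, then to C7 and back to C4. The methyl group stays on C6, the ethyl group on C4, and the nitro group on C7, which stands next to the ring oxygen O9. The double bond of the ring lies between C6 and N8, and both N8 and O9 are drawn neutral. C4 and C7 are stereocentres as drawn.

How is the step built? The reaction as written is one step, with one saddle point between the complex of the two reactants and the product. At the transition state the reacting atoms C4, C6, N8, O9 and C7 form a ring of five atoms.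

How high is that saddle point?

Energies are electronic, at B3LYP-D3(BJ)/def2-SVP; the barrier is counted from the complex of the two partners; each number in a solvent rests on single points at the gas-phase geometries and is set against the gas phase; 0.5 kcal/mol or less counts as about the same. The calculation gives this cycloaddition a barrier of 18.7 kcal/mol in the gas phase.

With the conductor-like model, acetonitrile lowers the barrier by 2.8 kcal/mol; toluene lowers it by 1.4 kcal/mol. With SMD, acetonitrile lowers the barrier by 2.6 kcal/mol; toluene lowers it by 0.7 kcal/mol. For toluene SMD leaves the barrier 0.7 kcal/mol above the conductor-like model's, the larger of the two gaps between the models.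

By charge is meant the IAO charge. The labelled atoms are C6, N8 and O9 of the nitrile oxide and the alkene carbons C4 and C7, where C6-C4 and O9-C7 form, C6-N8 drops to a double bond and C4-C7 drops to a single bond. The labelled atoms bear about as much charge, whatever its sign, at the transition state as at the reactant end of the path. In every 100 steps computed alike whose labelled atoms bear about as much charge, signs aside, at the transition state, acetonitrile in the conductor-like model lowers the barrier in 51, raises it in 16 and leaves it about the same in 33: this step belongs to the 51 with the lower barrier; in SMD acetonitrile lowers this step's barrier.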